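The bonds that form and break in this step all lie around one cobalt centre, in the complex drawn here: `[CoH:1]<-1(<-[C-]#[O+])(<-[C-]#[O+])(<-[P:2](C)(C)C)<-[CH:3](=[CH2:5]1)CC/C(C)=N\N=C1/N(C(CS1)=O)C(c1ccccc1)=O>>[Co:1]([CH2:5][CH2:3]CC/C(C)=N\N=C1\SCC(=O)N1C(=O)c1ccccc1)(<-[P:2](C)(C)C)(<-[C-]#[O+])<-[C-]#[O+]`. C3-H1 forms while Co1-H1 and Co1-C3 turn into an agostic contact. In kind, the step is an insertion of an alkene into a cobalt-hydrogen bond that gives the linear alkyl. Arrows mark ligand atoms that lend electrons to the metal, and arrows from neighbouring carbons stand for one side-on hold. A neural network potential named OrbMol v2 supplied both energies and geometries; OrbMol v2 imitates ωB97M-V/def2-TZVPD, and a small network taught at that level on like steps corrected both geometries and energies. Reading the start of the drawing, Co1 carries the hydride H1 and the terminal alkene C3-C5, held side-on. At the start Co1 bears trimethylphosphine and two carbon monoxide ligands. C5 is the end methylene of that alkene, and C3 carries the tether. The tether runs to an azine and on to a thiazolidinone ring, which holds sulfur, nitrogen and a ring carbonyl and bears a benzoyl group on its nitrogen. In the end structure C5 is the alkyl carbon bonded to Co1, C3 has become a methylene of the linear chain, and the phosphine and both carbonyl ligands remain on the metal.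

The drawing leaves several matters open. How does the alkene start out? The alkene starts turned across the bond from Co1 to H1 and must line up on the way. What does P2 do on Co1 as the step runs? On Co1, P2 starts opposite H1, and at the end it stands beside H1. Which spin state does the complex take? All three points were calculated with paired spins, as a singlet. What becomes of H1 and C3 at the end of the step? It is not drawn, but at the end H1 and C3 are still held by Co1, an agostic contact. Which other forms of the complex enter the account? Forms with the ligands rearranged were not computed. What of the other groups along the tether? No other reactive group of the molecule was tested.

The shape now follows from point to point, beginning with the moving hydrogen. C3-H1 is 1.64 Å at the saddle and 1.17 Å in the second minimum. Co1-H1 runs from 1.46 Å in the first minimum to 1.49 Å at the saddle point and to 1.75 Å in the second minimum. The alkene carbons come next. At the saddle point Co1-C3 reads 2.13 Å; it is 2.07 Å in the first minimum and 2.23 Å in the second minimum. C3-C5 is 1.40 Å in the first minimum, 1.40 Å at the transition state and 1.50 Å in the second minimum. At the transition state Co1-C5 is 2.07 Å, in the second minimum 1.96 Å. Two angles describe the atoms around the moving hydrogen: the angle C5-Co1-H1 measures 88° at the saddle, and the angle Co1-H1-C3 measures 85° at the saddle point. The phosphine completes the picture. In the first minimum Co1-P2 is 2.23 Å, at the saddle point 2.15 Å, in the second minimum 2.20 Å. Barriers count from the first minimum, in gas-phase electronic energy. The step passes over an activation barrier of 7.6 kcal/mol. The path was followed from a single starting conformer. The second minimum sits 1.3 kcal/mol above the first. The second minimum faces a return barrier of 6.3 kcal/mol. Zero-point energy is missing from the electronic energies, while a hydrogen moves in this step. Just this one step of the cycle was calculated. The calculation did not choose which carbon ends on cobalt; the drawing set it.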